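Bonds first, and we put them on the board inside the reaction itself: `COC(=O)C[n:5]1[n:8][c:3](-c2ccccc2)[o:7][c:4]1=O>>COC(=O)C[N-:5][N+:8]#[C:3]c1ccccc1.O=[C:4]=[O:7]`. Two bonds have to break, C3-O7 and N5-C4. No new link between two separate atoms appears anywhere in the drawing. The reactant `COC(=O)C[n:5]1[n:8][c:3](-c2ccccc2)[o:7][c:4]1=O` is a five-membered ring of C3, O7, C4, N5 and N8, with the phenyl group on C3, the carbonyl oxygen on C4 and the ester side chain on N5. On the right of the arrow, C4 stands between O7 and the carbonyl oxygen, and C4-O7 rises to a double bond. In the other fragment, C3-N8 is drawn as a triple bond, N8 carries a positive formal charge and N5 a negative one. As drawn, from left to right, this step is a loss of carbon dioxide from a 1,3,4-oxadiazol-2(3H)-one to a nitrile imine.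

We have the saddle point and the minima on both sides from an optimisation at B3LYP-D3(BJ)/def2-SVP. Every other level we look at today is a single point on those geometries. What does it cost to reach that saddle point from the ring? What separates the two sides of the arrow? And how far do the answers differ from one level to another?

Barriers are counted from the reactant at its lowest located minimum; unless something else is named they are given in electronic energy, in the gas phase, at B3LYP-D3(BJ)/def2-SVP. For the saddle point itself, the calculation gives a barrier of 52.8 kcal/mol in electronic energy above the reactant at its lowest located minimum at B3LYP-D3(BJ)/def2-SVP in the gas phase. Across the arrow we write a 46.5 kcal/mol reaction energy in electronic energy between the separate, relaxed molecules of the two sides at B3LYP-D3(BJ)/def2-SVP in the gas phase.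

Now we hold the structures where they are and change the level. The next single point puts on the board a barrier of 55.8 kcal/mol in electronic energy above the reactant at its lowest located minimum at M06-2X/6-311+G(d,p)//B3LYP-D3(BJ)/def2-SVP in the gas phase. Across the arrow, we now have a 48.9 kcal/mol reaction energy in electronic energy between the separate, relaxed molecules of the two sides at M06-2X/6-311+G(d,p)//B3LYP-D3(BJ)/def2-SVP in the gas phase. Going from B3LYP-D3(BJ)/def2-SVP to M06-2X/6-311+G(d,p)//B3LYP-D3(BJ)/def2-SVP, in electronic energy in the gas phase, raises the barrier, counted from the reactant at its lowest located minimum, by 3.0 kcal/mol.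

The next level keeps that basis set. Its single point on the saddle point comes out with a barrier of 55.7 kcal/mol in electronic energy above the reactant at its lowest located minimum at ωB97X-D/6-311+G(d,p)//B3LYP-D3(BJ)/def2-SVP in the gas phase. For the two sides we note a 47.0 kcal/mol reaction energy in electronic energy between the separate, relaxed molecules of the two sides at ωB97X-D/6-311+G(d,p)//B3LYP-D3(BJ)/def2-SVP in the gas phase. Going from B3LYP-D3(BJ)/def2-SVP to ωB97X-D/6-311+G(d,p)//B3LYP-D3(BJ)/def2-SVP, in electronic energy in the gas phase, raises the barrier, counted from the reactant at its lowest located minimum, by 2.9 kcal/mol.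

One level remains, with a basis set of its own. On the same structures we read off a barrier of 57.9 kcal/mol in electronic energy above the reactant at its lowest located minimum at ωB97M-V/def2-TZVP//B3LYP-D3(BJ)/def2-SVP in the gas phase. The two sides of the arrow stand at a 50.6 kcal/mol reaction energy in electronic energy between the separate, relaxed molecules of the two sides at ωB97M-V/def2-TZVP//B3LYP-D3(BJ)/def2-SVP in the gas phase. Going from B3LYP-D3(BJ)/def2-SVP to ωB97M-V/def2-TZVP//B3LYP-D3(BJ)/def2-SVP, in electronic energy in the gas phase, raises the barrier, counted from the reactant at its lowest located minimum, by 5.1 kcal/mol.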